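`C[C:2](=[CH2:1])[CH2:4][CH:8](C)[NH:7]C`

How much does the barrier of this step change when the same saddle point is taken to another level?

Start with the structures. C2 carries a methyl group, a double bond to the terminal methylene C1, and a single bond to the methylene C4. C4 is bonded to C8, which bears a methyl group and the nitrogen N7. N7 in turn carries a methyl group and the hydrogen H7. The step as drawn is `C[C:2](=[CH2:1])[CH2:4][CH:8](C)[NH:7]C>>C[C:2]([CH3:1])=[CH2:4].C/[N:7]=[CH:8]/C`.

Read the two sides against each other. H7 passes from nitrogen to the terminal carbon: N7-H7 breaks and C1-H7 forms. C8-C4 breaks as well, and one molecule becomes two. C8-N7 rises to a double bond, C2-C4 rises to a double bond, and C1-C2 drops to a single bond. At the saddle point the reacting atoms form a ring of six atoms.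

That saddle point and the minima on both sides of it were optimised at B3LYP-D3(BJ)/def2-SVP in the gas phase, and every other level here is a single point on those geometries. Two questions are open. How far does the barrier differ from level to level, and in which direction? How high is it at each level?

The level is B3LYP-D3(BJ)/def2-SVP in the gas phase and the energies are given in electronic energy, unless something else is named; a barrier is counted from the minimum at the reactant end of the path.

Take the shifts first, beginning with the level that keeps the same basis set: in electronic energy in the gas phase, the change from B3LYP-D3(BJ)/def2-SVP to B3LYP/def2-SVP//B3LYP-D3(BJ)/def2-SVP raises the barrier, counted from the minimum at the reactant end of the path, by 1.5 kcal/mol. Now the level with another functional and another basis set: in electronic energy in the gas phase, the change from B3LYP-D3(BJ)/def2-SVP to M06-2X/def2-TZVP//B3LYP-D3(BJ)/def2-SVP raises the barrier, counted from the minimum at the reactant end of the path, by 5.8 kcal/mol.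

As for the barriers themselves, with the saddle point and the minima on both sides kept as optimised at B3LYP-D3(BJ)/def2-SVP, the barrier in electronic energy above the minimum at the reactant end of the path in the gas phase comes to 41.8 kcal/mol at B3LYP-D3(BJ)/def2-SVP, 43.3 kcal/mol at B3LYP/def2-SVP and 47.6 kcal/mol at M06-2X/def2-TZVP.

Now the reaction energies, in the same order of levels. The step carries an 8.7 kcal/mol reaction energy in electronic energy between the minima at the two ends of the path at B3LYP-D3(BJ)/def2-SVP in the gas phase. The next entry is a 6.2 kcal/mol reaction energy in electronic energy between the minima at the two ends of the path at B3LYP/def2-SVP//B3LYP-D3(BJ)/def2-SVP in the gas phase. The third is a 10.1 kcal/mol reaction energy in electronic energy between the minima at the two ends of the path at M06-2X/def2-TZVP//B3LYP-D3(BJ)/def2-SVP in the gas phase.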